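Start with what sits where. The ketene is `O=C=CF`, labelled `O=[C:9]=[CH:1]F`. Its end carbon, C1, carries one fluorine and one hydrogen. Its middle carbon, C9, carries the ketene oxygen and has no substituent of its own. The aldehyde is `C[Si](C)(C)OCC=O`, labelled `C[Si](C)(C)OC[CH:7]=[O:2]`, the trimethylsilyl ether of glycolaldehyde. C7 is its formyl carbon and O2 its formyl oxygen. C7 carries one hydrogen and a methylene carbon, and that methylene carbon holds an oxygen capped by the trimethylsilyl group. The silicon therefore stands three bonds away from C7, with the methylene carbon and the ether oxygen in between.

The whole change, with the reacting atoms labelled, is `O=[C:9]=[CH:1]F.C[Si](C)(C)OC[CH:7]=[O:2]>>C[Si](C)(C)OC[C@H:7]1[C@@H:1](F)[C:9](=O)[O:2]1`. Two bonds form between the two molecules. C1-C7 forms between the ketene's end carbon and the formyl carbon, and C9-O2 forms between the ketene's middle carbon and the formyl oxygen. In the same step, C1-C9 drops to a single bond, and C7-O2 drops to a single bond.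

The product is `C[Si](C)(C)OC[C@@H]1OC(=O)[C@@H]1F`, labelled `C[Si](C)(C)OC[C@H:7]1[C@@H:1](F)[C:9](=O)[O:2]1`. It is a cyclic ester built on a four-membered ring. Going round that ring, one meets C7, C1, C9 and O2, and then C7 again. The fluorine ends up on C1, which keeps its hydrogen and stands between C7 and C9. The methylene carbon with its silyl ether ends up on C7, which keeps its hydrogen and is bound to O2. The ketene oxygen stays on C9 as the carbonyl oxygen of the ester. C1 and C7 are both stereocentres in the product as drawn, and the fluorine and the side chain stand on neighbouring ring atoms.

A card of this reaction's class is counted over 30 reactions that we have computed ourselves, each with a path that joins its two ends; each is, as drawn, a [2+2] cycloaddition of a ketene with a carbonyl compound to a beta-lactone; all of them pair a monosubstituted ketene with an aliphatic aldehyde, vary in the group on the ketene's end carbon and in the group on the methylene carbon beside the formyl group, and have a halogen and a group bound through O, N, S or Se as their varied groups. A barrier counts from the separated molecules; all energies are electronic, at ωB97M-V/def2-TZVP//B3LYP-D3(BJ)/def2-SVP in the gas phase. From 10.9 kcal/mol to 19.7 kcal/mol run the middle eight tenths of the card's barriers; the median of all is 16.5 kcal/mol. The card's test on itself: each member is left out in turn and given the median of the others; the mean absolute error is 3.2 kcal/mol, and 40% of the estimates lie within two kcal/mol. This reaction's own estimate, made without it, is 16.7 kcal/mol. Computed for this reaction itself, the barrier is 10.1 kcal/mol. Among the card's barriers this one lies under the lower end of the span that holds eight of ten. The estimate came out 6.6 kcal/mol too high, a miss larger than the card's mean error of 3.2 kcal/mol. At the saddle point, C1-C7: between 2.22 Å and 2.50 Å in eight of ten of the card's reactions, 2.35 Å by the card's estimate, 2.35 Å in the calculation; C9-O2: between 1.63 Å and 1.90 Å in eight of ten of the card's reactions, 1.78 Å by the card's estimate, 1.86 Å in the calculation. By how far its bonds have changed, this is an early transition state.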